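`C[C:7](C[NH:3][C:4](=O)O)=[O:9]`

The bonds to make are N3-C7 and C4-O9, the bond to break is N3-C4, and the drawing of the step carries each of them on its labelled atoms: `C[C:7](C[NH:3][C:4](=O)O)=[O:9]>>C[C:7]1([O:9][C:4](=O)O)C[NH:3]1`. What is called its class here: steps of two public data sets, computed anew, whose bonds form, break and change in order between the same elements and in the same pattern as this one's.

The starting molecule is a ketone and a carbamic acid in one short chain. C7 is the ketone carbon: it bears a methyl group, a methylene group and the double bond to O9. The methylene group links C7 to N3. N3 is the nitrogen of the carbamic acid: it bears one hydrogen, the methylene group and C4. C4 bears a carbonyl oxygen and a hydroxyl group besides its bond to N3. O9 is bonded to C7 alone.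

Now the changes as drawn. N3 bonds to C7, and that is the new bond N3-C7. N3-C4 breaks, which takes C4 and its two oxygens off the nitrogen. C4 bonds to O9, and that is the new bond C4-O9. C7-O9 drops to a single bond. At the saddle point the reacting atoms N3, C4, O9 and C7 form a ring of four atoms.

The product is an aziridine: N3, C7 and the methylene carbon make a ring of three atoms, and N3 keeps its hydrogen. C7 now bears four single bonds, to the methyl group, the methylene group, N3 and O9. O9 joins C7 to C4, which makes the side group on C7 a carbonate half ester, with the carbonyl oxygen and the hydroxyl group still on C4.

Both barriers are electronic energies in the gas phase, counted from the minimum at the reactant end of the path, on geometries from B3LYP-D3(BJ)/def2-SVP. The barrier of this step: 71.6 kcal/mol at B3LYP/def2-SVP; 71.7 kcal/mol at B3LYP-D3(BJ)/def2-SVP; the move, +0.1 kcal/mol. For that change the class's median is -0.3 kcal/mol over 96 steps computed alike; eight of ten lie between -1.0 kcal/mol and +0.2 kcal/mol; this step lies inside that span. A small median move, -0.3 kcal/mol: what counts on a next step of this class computed alike is the allowance, 0.7 kcal/mol around the barrier at B3LYP/def2-SVP with the median added: it held in eight of ten or more of these steps. For this step the sum is 71.3 kcal/mol and the barrier at B3LYP-D3(BJ)/def2-SVP 71.7 kcal/mol: 0.4 kcal/mol apart, within the allowance; without the median added the miss is 0.1 kcal/mol; this step is one of the 96 steps counted.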